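Before we open any calculation, put yourself in the forecaster's chair. What could it see? The structures, the bonds that change, the level of theory, the medium and the question asked. What could it not see? Any number of the calculation. You start where it started, with the drawing: `C[C@H:2]1[CH:8]=[C:6](C2CCCC2)[CH2:9][S:5]1(=O)=O>>C/[CH:2]=[CH:8]/[C:6](C1CCCC1)=[CH2:9].O=[S:5]=O`. The step drawn here, read from left to right, is a cheletropic loss of sulfur dioxide from a 3-sulfolene to a diene.

What can you read off that drawing? The reactant is a five-membered ring holding one sulfur and four carbons, and the sulfur carries two oxygens. Now walk round the ring. S5 is bonded to C2 and to C9, C2 is bonded to C8, C8 is double-bonded to C6, and C6 is bonded to C9. C2 carries a methyl group, C6 carries the cyclopentyl group, and C9 is a methylene end. Now look at the right-hand side. C2-S5 and C9-S5 break, so the sulfur leaves with its two oxygens as sulfur dioxide. C2-C8 rises to a double bond, C6-C9 rises to a double bond, and C8-C6 drops to a single bond. What remains is an open carbon chain with two double bonds.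

What did the forecaster make of this? It thought that the step would need heating, and it inferred a barrier from that. The forecaster judged that the energy change would be modest, so the transition state should be neither strongly early nor strongly late. It concluded that the transition state should be central. From the structures one would expect both carbon-sulfur bonds to be stretched at that point. The forecaster reasoned that C2 should stabilise radical or ionic character better than the unsubstituted C9, because C2 carries a methyl group. It concluded that C2-S5 should be the longer of the two.

Now turn to the calculation, and begin with the saddle point itself. Is there one between the two ends? The optimised structure has a single imaginary frequency of 232i cm-1, and the path has a single stage. What do the atoms do in that motion? C2-S5 makes up 43% of the stretching of the two breaking bonds in the imaginary mode, and C9-S5 makes up 57% of the stretching of the two breaking bonds in the imaginary mode.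

Next, the distances, one bond at a time. Start with C2-S5: the calculation has C2-S5 measuring 1.86 Å at the reactant end of the path and C2-S5 measuring 2.49 Å at the transition state. The forecast of 2.45 Å for C2-S5 was 0.04 Å too short, which counts as a hit. Then take C9-S5, where you find C9-S5 measuring 1.83 Å at the reactant end of the path and C9-S5 measuring 2.13 Å at the transition state. The forecast of 2.35 Å for C9-S5 was 0.22 Å too long. Set the two side by side: C9-S5 at the transition state, 2.13 Å, is shorter than C2-S5, 2.49 Å.

Distances alone leave open how much of each bond remains, so we need a second measure. By bond order is meant the Wiberg bond order in the IAO basis, by charge the IAO charge, at B3LYP-D3(BJ)/def2-SVP. The saddle point has a bond order of 0.26 for C2-S5 at the transition state and a bond order of 0.46 for C9-S5. Along the carbon chain you see a bond order of 1.41 for C2-C8, a bond order of 1.27 for C6-C9 and a bond order of 1.46 for C8-C6. And the sulfur that departs? The calculation places 1.90 e on S5 at the reactant end of the path and 1.50 e on S5 at the transition state.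

How far has each breaking bond come? C2-S5 has made 65% of its change in bond order, while C9-S5 has made 42% of its change in bond order. C2-S5 is further along than C9-S5 at the transition state. The computed structure has a synchronicity of 0.79 at the transition state. The two breaking bonds have made 53% of their change in bond order on average at the transition state. Where does that put the saddle point along the path? The blind forecast that the transition state would be central holds: this is a central transition state.

That leaves the energy. Energies are given in electronic energy with zero-point energy at ωB97X-D/def2-TZVP//B3LYP-D3(BJ)/def2-SVP in the gas phase, unless something else is named, and a barrier is counted from the minimum at the reactant end of the path. How do the two ends of the path compare? The calculation sets a reaction energy of 13.4 kcal/mol in electronic energy with zero-point energy between the minima at the two ends of the path at ωB97X-D/def2-TZVP//B3LYP-D3(BJ)/def2-SVP in the gas phase. And how high is the climb from the sulfur-containing ring? Here you get a 30.7 kcal/mol barrier in electronic energy with zero-point energy above the minimum at the reactant end of the path at ωB97X-D/def2-TZVP//B3LYP-D3(BJ)/def2-SVP in the gas phase. The blind forecast of 34.0 kcal/mol for the barrier in electronic energy with zero-point energy above the minimum at the reactant end of the path at ωB97X-D/def2-TZVP//B3LYP-D3(BJ)/def2-SVP in the gas phase was 3.3 kcal/mol too high.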